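In `c1ccc([N+:7](=[CH2:5])[O-:2])cc1` the formally positive nitrogen N7 carries a phenyl ring, the formally negative oxygen O2 and the methylene end C5. In `COCC[C:3]#[CH:9]` the terminal carbon C9 bears one hydrogen, and C3 bears a two-carbon chain that ends in a methoxy group. The reaction as drawn is `c1ccc([N+:7](=[CH2:5])[O-:2])cc1.COCC[C:3]#[CH:9]>>COCC[C:3]1=[CH:9][CH2:5][N:7](c2ccccc2)[O:2]1`. As drawn, from left to right, this step is a 1,3-dipolar cycloaddition of a nitrone to an alkyne. The new bonds are C5-C9 and O2-C3. C5-N7 drops to a single bond, and C9-C3 goes from a triple to a double bond. The product `COCC[C:3]1=[CH:9][CH2:5][N:7](c2ccccc2)[O:2]1` contains a five-membered ring. The phenyl ring stays on N7, and the chain stays on C3.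

How high is the saddle point between these two ends? How many different figures can rightly be called its barrier, and what happens to the figure when the kind of energy or the level of theory changes? The setting, unless another is named: electronic energy, ωB97M-V/def2-TZVP//B3LYP-D3(BJ)/def2-SVP, the gas phase, with a barrier measured from the separated molecules. For this setting the calculation finds a barrier of 10.5 kcal/mol in electronic energy above the separated molecules at ωB97M-V/def2-TZVP//B3LYP-D3(BJ)/def2-SVP in the gas phase.

The kinds of energy can now be taken in turn. Zero-point energy comes in with a barrier of 11.6 kcal/mol in electronic energy with zero-point energy above the separated molecules at ωB97M-V/def2-TZVP//B3LYP-D3(BJ)/def2-SVP in the gas phase. The step to enthalpy brings a barrier of 11.2 kcal/mol in enthalpy above the separated molecules at ωB97M-V/def2-TZVP//B3LYP-D3(BJ)/def2-SVP in the gas phase. The free energy of activation is the difference in Gibbs free energy between the transition state and the starting molecules at a chosen temperature and standard state. The calculation arrives at a barrier of 23.6 kcal/mol in free energy (harmonic, 1 atm) above the separated molecules at ωB97M-V/def2-TZVP//B3LYP-D3(BJ)/def2-SVP in the gas phase. A different treatment of the low modes yields a barrier of 25.1 kcal/mol in free energy (low modes after Grimme, 1 atm) above the separated molecules at ωB97M-V/def2-TZVP//B3LYP-D3(BJ)/def2-SVP in the gas phase. The choice of standard state is the last variable among the kinds of energy, and it yields a barrier of 21.7 kcal/mol in free energy (harmonic, 1 M) above the separated molecules at ωB97M-V/def2-TZVP//B3LYP-D3(BJ)/def2-SVP in the gas phase. The counterpart for the other treatment of the low modes is a barrier of 23.2 kcal/mol in free energy (low modes after Grimme, 1 M) above the separated molecules at ωB97M-V/def2-TZVP//B3LYP-D3(BJ)/def2-SVP in the gas phase.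

What becomes of the electronic figure when the structures stay fixed and the level of theory alone is exchanged? The barrier in electronic energy above the separated molecules in the gas phase, always with the saddle point and the minima on both sides as optimised at B3LYP-D3(BJ)/def2-SVP, comes to 4.9 kcal/mol at B3LYP-D3(BJ)/def2-SVP, 9.4 kcal/mol at B3LYP-D3(BJ)/def2-TZVP, 7.7 kcal/mol at PBE0-D3(BJ)/def2-TZVP, 10.9 kcal/mol at ωB97X-D/6-311+G(d,p) and 10.5 kcal/mol at ωB97M-V/def2-TZVP. Each of these can be set against the level of the geometries themselves. From B3LYP-D3(BJ)/def2-SVP to B3LYP-D3(BJ)/def2-TZVP//B3LYP-D3(BJ)/def2-SVP the barrier, counted from the separated molecules, rises by 4.5 kcal/mol; both barriers are in electronic energy in the gas phase. Likewise, from B3LYP-D3(BJ)/def2-SVP to PBE0-D3(BJ)/def2-TZVP//B3LYP-D3(BJ)/def2-SVP the barrier, counted from the separated molecules, rises by 2.8 kcal/mol; both barriers are in electronic energy in the gas phase. In the same comparison, from B3LYP-D3(BJ)/def2-SVP to ωB97X-D/6-311+G(d,p)//B3LYP-D3(BJ)/def2-SVP the barrier, counted from the separated molecules, rises by 6.0 kcal/mol; both barriers are in electronic energy in the gas phase.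

The step has a reaction energy of -48.0 kcal/mol in electronic energy between the minima at the two ends of the path at ωB97M-V/def2-TZVP//B3LYP-D3(BJ)/def2-SVP in the gas phase. It also has a reaction energy of -47.9 kcal/mol in electronic energy between the minima at the two ends of the path at B3LYP-D3(BJ)/def2-SVP in the gas phase.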